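Which bonds change in `CC(C)[CH:1]=[C:4]=O.O=[C:2]=[CH:3]Br>>CC(C)[C@H:1]1[C:4](=O)[C@H:3](Br)[C:2]1=O`, what sits at the reacting atoms, and how far is the barrier of this step corrected? The step drawn here, read from left to right, is a [2+2] cycloaddition of two ketenes to a cyclobutane-1,3-dione. Two bonds form, C1-C2 and C4-C3, and no bond breaks as drawn. C1-C4 drops to a single bond, and C3-C2 drops to a single bond. One molecule, `CC(C)[CH:1]=[C:4]=O`, is a ketene with an isopropyl group and a hydrogen on C1. Its C1 is double-bonded to C4, and C4 is double-bonded to an oxygen atom and bears nothing else. The other molecule, `O=[C:2]=[CH:3]Br`, is a ketene with a bromine atom and a hydrogen on C3. Its C3 is double-bonded to C2, and C2 is double-bonded to an oxygen atom and bears nothing else. Each ketene has one substituted end carbon, C1 in the isopropyl ketene and C3 in the bromo ketene, and one carbonyl carbon, C4 and C2 respectively. The new bonds pair the two kinds of carbon: C1-C2 joins the substituted carbon of the isopropyl ketene to the carbonyl carbon of the bromo ketene, and C4-C3 joins the carbonyl carbon of the isopropyl ketene to the substituted carbon of the bromo ketene. Both carbon-oxygen double bonds remain as drawn, one on C4 and one on C2, and neither oxygen atom takes part in a new bond. The product, `CC(C)[C@H:1]1[C:4](=O)[C@H:3](Br)[C:2]1=O`, has a new four-membered ring of C1, C4, C3 and C2, in which the carbonyl carbons C4 and C2 alternate with C1 and C3; C1 now bears the isopropyl group and one hydrogen, C3 bears the bromine atom and one hydrogen, and both are drawn as stereocentres of defined configuration. In this class two molecules meet at the saddle point; level, geometries and harmonic frequencies: B3LYP-D3(BJ)/def2-SVP; ideal gases, 298.15 K, 1 atm each; barriers count from the separated molecules. The Gibbs free energy of activation is the electronic barrier plus the changes in zero-point energy and thermal enthalpy, plus the entropy term, which is minus the temperature times the change in entropy. The barrier goes from 7.1 kcal/mol in electronic energy to 21.5 kcal/mol in free energy: by +14.4 kcal/mol. The entropy term alone comes to +13.5 kcal/mol: at the saddle point two molecules move as one unit, and free motion has turned into vibration. Four in five of 99 counted reactions of the class show a correction from +12.9 kcal/mol to +14.7 kcal/mol, median +13.8 kcal/mol; here it lies inside that range. For a further reaction of the class: its electronic barrier plus 13.8 kcal/mol, margin 0.9 kcal/mol: enough in at least four of five counted reactions. For this reaction the sum is 20.9 kcal/mol, the computed barrier 21.5 kcal/mol: a gap of 0.6 kcal/mol, inside the margin.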